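`Fc1ccc([C:4]#[N+:1][CH2-:6])cc1.C[C@H](Br)[CH:3]=[O:5]`

Notes to self, nitrile ylide plus aldehyde. Two bonds have to be made here: C4-C3 and C6-O5. C3-O5 drops to a single bond, and C4-N1 drops from a triple to a double bond. Nothing is drawn as breaking outright. The reaction as drawn, labels on the reacting atoms: `Fc1ccc([C:4]#[N+:1][CH2-:6])cc1.C[C@H](Br)[CH:3]=[O:5]>>C[C@H](Br)[C@@H:3]1[C:4](c2ccc(F)cc2)=[N:1][CH2:6][O:5]1`. As drawn, from left to right, this step is a 1,3-dipolar cycloaddition of a nitrile ylide to a carbonyl group.

Reading the left side: the ylide part runs C4, N1, C6. C4 carries the fluorophenyl ring, N1 has a formal plus charge, and C6 is a methylene end with a formal minus charge. The partner is an aldehyde: C3 holds one hydrogen and is double-bonded to O5. The carbon next to C3 bears bromine and a methyl group, and it is drawn alike on both sides.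

On the right side, C3 has become a new stereocentre. The fluorophenyl ring stays on C4. The product as drawn contains a five-membered ring with one nitrogen and one oxygen in it. Going round that ring from C3, the atoms are C4, N1, C6 and O5, and O5 is bonded back to C3. Both new bonds, C4-C3 and C6-O5, lie in that ring.

Two conventions for everything that comes next. Barriers are counted from the complex of the two partners; unless something else is named they are given in electronic energy, in the gas phase, at B3LYP-D3(BJ)/def2-SVP. Bond orders are Wiberg bond orders in the IAO basis.

The atoms to watch are C4 with C3 and C6 with O5. 3% into the stretch of the path in which the bonds change, the electronic energy at B3LYP-D3(BJ)/def2-SVP in the gas phase stands at 1.2 kcal/mol above the complex of the two partners; C4-C3 is 2.47 Å long (bond order 0.16), C6-O5 is 2.82 Å long (0.05).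

Where does the transition state lie? The transition state lies at 41% of the stretch of the path in which the bonds change. How high is it? The climb comes out as a barrier of 3.3 kcal/mol in electronic energy above the complex of the two partners at B3LYP-D3(BJ)/def2-SVP in the gas phase. Right beside it stands a barrier of 3.7 kcal/mol in electronic energy above the complex of the two partners at ωB97M-V/def2-TZVP//B3LYP-D3(BJ)/def2-SVP in the gas phase.

At the transition state, which of C4-C3 and C6-O5 has come further? At the transition state, C6-O5 is less advanced than C4-C3. And how far have the two forming bonds come there? The two forming bonds have made 26% of their change in bond order at the transition state, on average: by that measure (under 40% early, over 60% late) it is early; where it lies on the way, in per cent of the stretch, is another measure.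

The path runs in one stage. Do C4-C3 and C6-O5 change together or one after the other? Along the path C4-C3 changes before C6-O5. Where in the stretch does each of them reach the middle of its change? C4-C3 is half changed at 51% of the stretch of the path in which the bonds change, and C6-O5 is half changed at 69% of that stretch.

Now C4-C3 and C6-O5 once more. 98% into the stretch of the path in which the bonds change, the electronic energy at B3LYP-D3(BJ)/def2-SVP in the gas phase stands at 39.3 kcal/mol below the complex of the two partners; C4-C3 is 1.60 Å long (bond order 0.94), C6-O5 is 1.57 Å long (0.85). At 98% of that stretch the path is not yet at its end: the energy there lies 9.2 kcal/mol above the minimum at the product end of the path. The step has a reaction energy of -48.5 kcal/mol in electronic energy between the minima at the two ends of the path at B3LYP-D3(BJ)/def2-SVP in the gas phase. For steps of this kind the more reliable ωB97M-V/def2-TZVP puts the reaction energy about 7 kcal/mol lower than B3LYP-D3(BJ)/def2-SVP does, which would make it about -56 kcal/mol for this step.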